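`C[C:8]1=[C:9](c2ccccc2F)[CH2:6][O:1][S@:3](=O)[CH2:4]1`

Six atoms make up the ring in which the bonds change: S3, O1, C6, C9, C8 and C4. C8 carries a methyl group, C9 carries a fluorophenyl ring, and C4 and C6 are methylene carbons. S3 carries a second oxygen outside the ring. The reaction as drawn is `C[C:8]1=[C:9](c2ccccc2F)[CH2:6][O:1][S@:3](=O)[CH2:4]1>>C[C:8]([C:9](c1ccccc1F)=[CH2:6])=[CH2:4].O=[S:3]=[O:1]`.

As drawn, from left to right, this step is a retro-hetero-Diels-Alder loss of sulfur dioxide from a sultine to a diene.

Which bonds change? C4-S3 and C6-O1 break. C8-C9 drops to a single bond, while C4-C8 and C9-C6 each rise to a double bond. O1-S3 rises to a double bond as well. The four carbons C4, C8, C9 and C6 remain as the chain of the diene `C=C(C)C(=C)c1ccccc1F`, and S3 leaves with both its oxygens as `O=S=O`. At the saddle point the reacting atoms form a ring of six atoms, and its shape is exo.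

How high does this saddle point stand above the sultine? Unless something else is named, an energy here is an electronic energy at ωB97M-V/def2-TZVP on geometries from B3LYP-D3(BJ)/def2-SVP in the gas phase, and a barrier is counted from the reactant at its lowest located minimum. The step has a 26.4 kcal/mol barrier in electronic energy above the reactant at its lowest located minimum at ωB97M-V/def2-TZVP//B3LYP-D3(BJ)/def2-SVP in the gas phase.

What does that height become in the other kinds of energy? With zero-point energy, the step shows a 24.6 kcal/mol barrier in electronic energy with zero-point energy above the reactant at its lowest located minimum at ωB97M-V/def2-TZVP//B3LYP-D3(BJ)/def2-SVP in the gas phase. Enthalpy brings a 24.7 kcal/mol barrier in enthalpy above the reactant at its lowest located minimum at ωB97M-V/def2-TZVP//B3LYP-D3(BJ)/def2-SVP in the gas phase. Free energy with harmonic modes brings a 24.5 kcal/mol barrier in free energy (harmonic, 1 atm) above the reactant at its lowest located minimum at ωB97M-V/def2-TZVP//B3LYP-D3(BJ)/def2-SVP in the gas phase. With the low modes after Grimme, the step shows a 24.4 kcal/mol barrier in free energy (low modes after Grimme, 1 atm) above the reactant at its lowest located minimum at ωB97M-V/def2-TZVP//B3LYP-D3(BJ)/def2-SVP in the gas phase.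

What does the standard state do? A standard state fixes the concentration of a dissolved species to which its free energy refers. The harmonic treatment yields a 24.5 kcal/mol barrier in free energy (harmonic, 1 M) above the reactant at its lowest located minimum at ωB97M-V/def2-TZVP//B3LYP-D3(BJ)/def2-SVP in the gas phase. The treatment after Grimme yields a 24.4 kcal/mol barrier in free energy (low modes after Grimme, 1 M) above the reactant at its lowest located minimum at ωB97M-V/def2-TZVP//B3LYP-D3(BJ)/def2-SVP in the gas phase.

How do these kinds of energy compare on the level of the geometries themselves? For the two kinds nearest the electronic energy, going from electronic energy to electronic energy with zero-point energy at B3LYP-D3(BJ)/def2-SVP in the gas phase lowers the barrier, counted from the reactant at its lowest located minimum, by 1.8 kcal/mol, and going from electronic energy to enthalpy at B3LYP-D3(BJ)/def2-SVP in the gas phase lowers the barrier, counted from the reactant at its lowest located minimum, by 1.7 kcal/mol. For free energy at a pressure, going from electronic energy to free energy (harmonic, 1 atm) at B3LYP-D3(BJ)/def2-SVP in the gas phase lowers the barrier, counted from the reactant at its lowest located minimum, by 1.9 kcal/mol, and going from electronic energy to free energy (low modes after Grimme, 1 atm) at B3LYP-D3(BJ)/def2-SVP in the gas phase lowers the barrier, counted from the reactant at its lowest located minimum, by 2.0 kcal/mol. For free energy at a concentration, going from electronic energy to free energy (harmonic, 1 M) at B3LYP-D3(BJ)/def2-SVP in the gas phase lowers the barrier, counted from the reactant at its lowest located minimum, by 1.9 kcal/mol, and going from electronic energy to free energy (low modes after Grimme, 1 M) at B3LYP-D3(BJ)/def2-SVP in the gas phase lowers the barrier, counted from the reactant at its lowest located minimum, by 2.0 kcal/mol.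

What happens when the structures stay and the level changes? Keeping the structures of the saddle point and of the minima on both sides as B3LYP-D3(BJ)/def2-SVP gave them, the barrier in electronic energy above the reactant at its lowest located minimum in the gas phase is 20.8 kcal/mol at B3LYP-D3(BJ)/def2-SVP, 28.6 kcal/mol at M06-2X/6-311+G(d,p), 29.6 kcal/mol at ωB97X-D/def2-SVP, 25.8 kcal/mol at ωB97X-D/def2-TZVP and 26.4 kcal/mol at ωB97M-V/def2-TZVP.

How far does each of these levels stand from the level of the geometries? In electronic energy in the gas phase, the change from B3LYP-D3(BJ)/def2-SVP to M06-2X/6-311+G(d,p)//B3LYP-D3(BJ)/def2-SVP raises the barrier, counted from the reactant at its lowest located minimum, by 7.8 kcal/mol. In electronic energy in the gas phase, the change from B3LYP-D3(BJ)/def2-SVP to ωB97X-D/def2-SVP//B3LYP-D3(BJ)/def2-SVP raises the barrier, counted from the reactant at its lowest located minimum, by 8.8 kcal/mol. In electronic energy in the gas phase, the change from B3LYP-D3(BJ)/def2-SVP to ωB97X-D/def2-TZVP//B3LYP-D3(BJ)/def2-SVP raises the barrier, counted from the reactant at its lowest located minimum, by 5.0 kcal/mol.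

Where does the step lead?

The step carries a reaction energy of 7.2 kcal/mol in electronic energy between the minima at the two ends of the path at B3LYP-D3(BJ)/def2-SVP in the gas phase.

It also carries a reaction energy of 4.6 kcal/mol in electronic energy between the minima at the two ends of the path at ωB97M-V/def2-TZVP//B3LYP-D3(BJ)/def2-SVP in the gas phase.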